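`c1ccc([N+:3](=[CH2:2])[O-:5])cc1.FC(F)(F)[CH:7]=[CH2:1]>>FC(F)(F)[C@@H:7]1[CH2:2][N:3](c2ccccc2)[O:5][CH2:1]1`

`COC(=O)C[N+:3](=[CH2:2])[O-:5].FC(F)(F)[CH:7]=[CH2:1]>>COC(=O)C[N:3]1[CH2:2][C@H:7](C(F)(F)F)[CH2:1][O:5]1`

The two reactions shown share their class: either one, taken from left to right as drawn, is a 1,3-dipolar cycloaddition of a nitrone to an alkene.

Both reactions take the same alkene, `[CH2:1]=[CH:7]C(F)(F)F`, whose double bond joins C7, the carbon bearing the trifluoromethyl group, to the methylene end C1. Each nitrone has a methylene carbon, C2, double-bonded to the positively charged N3, and N3 carries the negatively charged O5. These two separate molecules make up the left-hand side of each reaction. The right-hand side is one molecule built on a saturated ring of five atoms, which runs C2, N3, O5, C1, C7 and closes back to C2.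

The right-hand side has two bonds that the left-hand side lacks: C2-C7 forms and O5-C1 forms. C2-N3 drops to a single bond, and C7-C1 drops to a single bond. The formal charges on N3 and O5 are gone on the right-hand side.

The one group changed from one member to the other is the substituent on N3. In the phenyl member, a ring carbon of the phenyl group is bonded directly to N3. In the (methoxycarbonyl)methyl member, N3 bears a methylene carbon, and that carbon carries the ester group. On the left-hand side the group sits on the nitrone nitrogen N3; on the right-hand side it sits on the same atom, now the ring nitrogen between C2 and O5.

Right-hand side less left-hand side, taken between the separate, relaxed molecules of the two sides: that is either member's reaction energy; lower means more negative or less positive, and a lower member is named only where the two differ by more than 1.0 kcal/mol; the four numbers rest on the structures optimised at B3LYP-D3(BJ)/def2-SVP; neither the kind of energy nor the medium changes: each number is an electronic reaction energy in the gas phase. At M06-2X/def2-TZVP the phenyl member shows a reaction energy of -39.9 kcal/mol, the (methoxycarbonyl)methyl member one of -38.5 kcal/mol; the phenyl member's reaction energy is the lower of the two, by 1.4 kcal/mol. The reaction energies at ωB97M-V/def2-TZVP are -40.7 kcal/mol (the phenyl member) and -38.9 kcal/mol (the (methoxycarbonyl)methyl member): a difference of 1.8 kcal/mol, and the phenyl member lies lower. Subtracting the phenyl member's reaction energy from the (methoxycarbonyl)methyl member's gives the energy of a formal exchange: the (methoxycarbonyl)methyl member's reaction forwards, the phenyl member's backwards. The phenyl member's reaction energy shifts by -0.8 kcal/mol between M06-2X/def2-TZVP and ωB97M-V/def2-TZVP; the (methoxycarbonyl)methyl member's shifts by -0.4 kcal/mol: the difference goes from +1.4 kcal/mol to +1.8 kcal/mol, a change of 0.4 kcal/mol. For this class the count runs over 534 pairs, which draw on 643 reactions: a pair's difference changes by a median of 0.3 kcal/mol, against 1.7 kcal/mol for a reaction energy alone, both as sizes; in eight pairs out of ten the change is 0.6 kcal/mol or less; of 381 pairs with a lower member at M06-2X/def2-TZVP, that member is still the lower at ωB97M-V/def2-TZVP in 357, the other one in none, and the call is too close in 24; the pairs counted for the class include this pair. For a pair of the class that was not counted, the difference at M06-2X/def2-TZVP is kept as the estimate at ωB97M-V/def2-TZVP, with 0.6 kcal/mol either way covering eight cases out of ten; the ranking is kept in 357 of 381 ranked pairs; single reaction energies are shifted at least twice as much, 1.7 kcal/mol against 0.3 kcal/mol in the median; agreement between the two settings is counted; the accuracy of either level is a separate matter. This pair's own difference changes by 0.4 kcal/mol between the two settings, within the rule's 0.6 kcal/mol; the phenyl member stays the lower member, at M06-2X/def2-TZVP and at ωB97M-V/def2-TZVP.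

How often such an estimate holds was counted on some computed cases of the class; for further cases it may hold less often.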